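The five-membered ring of `[CH2:2]=[N+:1]1CCC(=O)[N-:9]1` holds two bonded nitrogen atoms. N1 carries the formal positive charge and a double bond to the exocyclic methylene carbon C2. N9 carries the formal negative charge and is bonded to the carbonyl carbon of the ring. Two methylene groups link that carbonyl carbon to N1. C2, N1 and N9 thus form a three-atom unit, and its two ends, C2 and N9, are the atoms that react. In `[CH:3]#[C:5]Cc1ccccc1Cl` the triple bond stands at the end of the chain: C3 bears a hydrogen, and C5 bears a methylene group attached to a benzene ring, which has a chlorine on the ring carbon adjacent to that attachment.

The reaction as drawn is `O=C1CC[N+:1](=[CH2:2])[N-:9]1.Clc1ccccc1C[C:5]#[CH:3]>>O=C1CC[N:1]2[CH2:2][C:5](Cc3ccccc3Cl)=[CH:3][N:9]12`. As drawn, from left to right, this step is a 1,3-dipolar cycloaddition of an azomethine imine to an alkyne.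

Two bonds form. C2-C5 joins the exocyclic methylene carbon to the substituted alkyne carbon, and N9-C3 joins the negatively charged nitrogen to the terminal alkyne carbon. C2-N1 drops to a single bond, and C5-C3 drops to a double bond. The drawn product carries no formal charges and has two five-membered rings that share a nitrogen-nitrogen bond. The carbonyl group and the chlorine-bearing ring appear unchanged.

Unless the sentence names something else, read every energy as electronic energy at B3LYP-D3(BJ)/def2-SVP in the gas phase and every barrier as measured from the complex of the two partners. The charges are IAO charges and the bond orders are of Wiberg's kind, in the IAO basis. Along the path the bonds change in one stage.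

Where do the atom pairs C2 and C5, and N9 and C3, stand near the start of the stretch in which the bonds change? In the calculation, 2% of the way along the stretch of the path in which the bonds change, the electronic energy at B3LYP-D3(BJ)/def2-SVP in the gas phase lies 7.3 kcal/mol above the complex of the two partners; C2-C5 measures 2.68 Å (bond order 0.06), N9-C3 measures 2.52 Å (0.07).

Where does the transition state lie? 36% of the stretch of the path in which the bonds change lies before the transition state.

How far have the two forming bonds come at that saddle point? The two forming bonds have made 30% of their change in bond order at the transition state, on average: by that measure (under 40% early, over 60% late) it is early; where it lies on the way, in per cent of the stretch, is another measure.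

How high is the transition state? The climb to it comes out as a barrier of 15.3 kcal/mol at B3LYP-D3(BJ)/def2-SVP in the gas phase, in electronic energy, above the complex of the two partners, beside a barrier of 18.2 kcal/mol at ωB97M-V/def2-TZVP//B3LYP-D3(BJ)/def2-SVP in the gas phase, in electronic energy, above the complex of the two partners.

Attention then returns to C2-C5 and N9-C3. In the computed path, 75% of the way along the stretch of the path in which the bonds change, the electronic energy at B3LYP-D3(BJ)/def2-SVP in the gas phase lies 11.5 kcal/mol below the complex of the two partners; C2-C5 measures 1.68 Å (bond order 0.88), N9-C3 measures 1.84 Å (0.75). At 75% of that stretch the path is not yet at its end: the energy there lies 40.0 kcal/mol above the minimum at the product end of the path. The step carries a -51.5 kcal/mol reaction energy at B3LYP-D3(BJ)/def2-SVP in the gas phase, in electronic energy, between the minima at the two ends of the path.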